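Here is the molecule behind your question: `N[CH2:2][CH:6]1[CH2:1][CH2:3][N:5]([C:8](CN2CCC[C@H](NS(=O)(=O)c3ccc4cc(Cl)ccc4c3)C2=O)=[O:4])[CH2:9][CH2:7]1`. Start at the far end, at the naphthalene ring that carries chlorine. A sulfonyl group links it to a nitrogen, and that nitrogen sits on a lactam ring. The ring nitrogen of the lactam carries a methylene, which leads to C8, the carbonyl carbon bearing O4. C8 is bonded to N5, and N5 belongs to the saturated ring C7-C9-N5-C3-C1-C6, the moving part. C6 carries C2, and C2 carries an amino group. The motion is a piperidine ring passing out of its chair. Before the numbers, a word on where they come from. Both geometries and energies were computed with OrbMol v2 (a neural network potential). A forecast came first, made from the drawing alone.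

The forecaster began from the all-carbon ring and shaved its familiar values a little, reasoning that the acyl group held N5 close to flat and that a flattened centre carried less torsional strain than a tetrahedral carbon. The main cost, in that view, lay in the transition region, a half-chair-like shape where torsions around C1, C3, C6 and C7 eclipsed, and the amide could not remove it, for those carbon-carbon bonds stayed eclipsed. The aminomethyl group started equatorial with no axial contacts to lose, and its new seat in the twist-boat looked cheap. The forecaster also allowed a little relief as the ring twisted, with the acyl group staying conjugated and easing its strain against the equatorial hydrogens on C3 and C9. The amine on C2 might lean towards O4 in the gas phase, but the long distance and poor geometry earned that contact only a small credit for the end form. The sulfonamide and naphthalene portion was left as a spectator.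

Now for the calculation. In the chair, C2 on C6 is equatorial. A chair lies at the start and a twist-boat at the end. Barriers start from the starting form, as gas-phase electronic energy, unless said otherwise. The path crosses a saddle point 7.5 kcal/mol above the start in electronic energy. The barrier rests on one initial conformer. The crossing carries 7.3 kcal/mol as the free energy of activation at 298 K (low modes treated after Grimme). In the chair the total of the bond angles around N5 is about 355°, at the saddle point 360°, in the twist-boat about 360°. The twist about N5-C8 (zero when flat) measures about 5° at the transition state. The step ends 4.8 kcal/mol above its start in electronic energy. In free energy at 298 K, end minus start is 4.2 kcal/mol. The ring pays 2.7 kcal/mol in electronic energy for the reverse step. The potential imitates ωB97M-V in def2-TZVPD. The forecast of 9.5 kcal/mol for the barrier in electronic energy came out 2.0 kcal/mol too high. The guess for the end minus the start in electronic energy, 4.6 kcal/mol, ended up 0.2 kcal/mol too low. The step stops short of the opposite chair, which was not computed.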